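The reaction as drawn is `[C@H]1(O)CC(C(/[CH:3]=[CH:2]/C(=O)C)=C([C@H]1O)C)(C)C.C1[CH:9]=[CH:7][CH:6]=[CH:5]1.c1(C(F)(F)F)cc(NC(Nc2cc(C(F)(F)F)cc(c2)C(F)(F)F)=S)cc(C(F)(F)F)c1>>CC1(C)C[C@@H]([C@@H](C(C)=C1[C@H:3]1[C@H:2](C(=O)C)[C@H:9]2C[C@@H:5]1[CH:6]=[CH:7]2)O)O.C(Nc1cc(C(F)(F)F)cc(c1)C(F)(F)F)(=S)Nc1cc(cc(c1)C(F)(F)F)C(F)(F)F`. The substrate carries an acetyl group on C2, and C3 carries a ring with two hydroxyl groups. C3-C5 and C2-C9 form. C2-C3 becomes single, C5-C6 and C7-C9 drop to single bonds, and C6-C7 becomes double. The diaryl thiourea stands unchanged on both sides of the arrow.

The drawing shows a Diels-Alder reaction of an unsaturated carbonyl compound with a thiourea beside it.

What would someone expect of the two new bonds from the structures? The forecaster saw the drawings, the changing bonds, the method and what was asked, but no number. The forecaster pictured the two nitrogen-hydrogen groups of the thiourea holding the ketone oxygen and drawing electron density out of the enone. It reasoned that the acceptor orbital should have its largest coefficient on C3, so the diene should bond to C3 first. C2 should carry more of the enolate-like charge, and the forecaster judged that the hold on the carbonyl should increase this imbalance. The forecaster concluded that C3-C5 should be clearly shorter than C2-C9 at the saddle. The ring on C3 should hinder the approach of the diene, and the ring alkene should donate into the enone and make it a weaker acceptor. The forecaster reasoned that both effects should keep C3-C5 from becoming very short.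

How high should the barrier be? The forecaster argued from the barrier of a simple enone with cyclopentadiene. Activation by the thiourea should take some of that off, while substitution at C3 and lost conjugation should add back somewhat more.

Now the energy of the step.

The origin of energies and coordinates is OrbMol v2, which is a neural network potential. The potential aims to copy ωB97M-V with def2-TZVPD. A small network taught on related steps at the potential's target DFT level corrected both geometries and energies. Barriers count from the reactant-side minimum, as gas-phase electronic energy; in that minimum the molecules form a single complex. The climb comes out as an activation barrier of 22.3 kcal/mol. The blind guess of 16.0 kcal/mol for the barrier lay 6.3 kcal/mol too low. Overall the step shows a reaction energy that comes to -13.7 kcal/mol between the path's two minima, with the products still together as one complex. The barrier starts from a single conformer and arrangement of the partners, and a lower one is not ruled out.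

What do the bonds look like at the saddle point? The bond orders are of Wiberg's kind, from GFN2-xTB. The two forming bonds show a C3-C5 bond order of 0.43 at the transition state and a C2-C9 bond order of 0.20. The alkene of the substrate shows a C2-C3 bond order of 1.35. The diene shows a C5-C6 bond order of 1.38, a C6-C7 bond order of 1.41 and a C7-C9 bond order of 1.50.

How long are the two new bonds? For scale, the calculation returns C3-C5 of length 1.58 Å at the product end of the path and C2-C9 measuring 1.57 Å at the path's product end. The saddle point itself has C3-C5 at 2.03 Å in the transition structure. The forecast of 2.15 Å for C3-C5 ended up 0.12 Å too long. Its partner in the same structure shows C2-C9 of length 2.43 Å at the saddle. The forecast of 2.48 Å for C2-C9 came out 0.05 Å too long. Not drawn is a hydrogen bond at all three points, from a hydrogen on nitrogen of the diaryl thiourea to a carbonyl oxygen. A hydrogen bond that is not drawn joins another hydrogen on nitrogen of the diaryl thiourea to a carbonyl oxygen at all three points. The carbonyl group on the alkene lies under the diene (endo), and the other approach is not told here.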